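`CC[S@@:6](=O)c1ccccc1Cl.C[C:1](=[O:2])[O:8][OH:4]`

S6-O4 and H4-O2 have to form, and O4-H4 and O4-O8 have to break, in the reaction as drawn: `CC[S@@:6](=O)c1ccccc1Cl.C[C:1](=[O:2])[O:8][OH:4]>>CC[S@@:6](=O)(c1ccccc1Cl)=[O:4].C[C:1]([OH:2])=[O:8]`. As drawn, from left to right, this step is an oxidation of a sulfoxide to a sulfone by a peracid. The barrier is computed for the neutral sulfoxide and the neutral peracid in the gas phase, so it gives no rate, and this step alone does not show how a sulfoxide compares with its sulfide.

The sulfoxide `CC[S@@:6](=O)c1ccccc1Cl` has its reacting centre at S6. This sulfur carries one doubly bonded oxygen, an ethyl group and a benzene ring, and it is a stereocentre as drawn. A chlorine atom stands on the ring carbon next to the carbon bonded to S6. The peracid `C[C:1](=[O:2])[O:8][OH:4]` offers a chain of five reacting atoms: O2, doubly bonded to C1; C1 itself, which also bears a methyl group; O8, singly bonded to C1; O4, joined to O8 by the peroxide bond; and H4 at the end, on O4. The oxygen that S6 receives is O4, the one carrying the hydrogen. Between these changes lies the carbon of the acid group: C1-O2 drops to a single bond, and O8-C1 rises to a double bond. The products are the sulfone `CC[S:6](=O)(=[O:4])c1ccccc1Cl`, in which S6 bears a second doubly bonded oxygen, O4, and is a stereocentre no longer, and acetic acid `C[C:1](=[O:8])[OH:2]`, in which O2 bears the former H4 as a hydroxyl group.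

The two barriers told here count from the separated molecules; in this class two molecules meet at the saddle point; all at B3LYP-D3(BJ)/def2-SVP, geometries and harmonic frequencies too, as ideal gases at 298.15 K and 1 atm each. To the electronic barrier are added the changes in zero-point energy and thermal enthalpy and the entropy term, which is minus the temperature times the change in entropy. This step's barrier is 9.6 kcal/mol in electronic energy and 20.1 kcal/mol in free energy: a correction of +10.5 kcal/mol. By itself the entropy term is +10.7 kcal/mol: two molecules that moved freely are one unit at the saddle point, and that motion is now vibration. The class is counted over 53 steps: their median correction is +11.0 kcal/mol, and four in five of them fall between +10.4 kcal/mol and +11.7 kcal/mol; the step told here lies inside that range. For a further step of the class: its electronic barrier plus 11.0 kcal/mol, margin 0.7 kcal/mol: enough in at least four of five counted steps. Here: 20.6 kcal/mol by the sum, 20.1 kcal/mol by the calculation: 0.5 kcal/mol apart, inside the margin.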